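I start with what is drawn. The reactant is `C/C(N)=C\NN(C)N`, with labels `CN(N)[NH:6]/[CH:5]=[C:8](\C)N`. N6 carries one hydrogen. It is bonded to the vinylic carbon C5 on one side and to a second nitrogen on the other side. That second nitrogen bears a methyl group and an amino group. C5 carries one hydrogen and is joined by a double bond to C8. C8 bears a methyl group and an amino group.

Now the product, `CN(N)[N@@H+:6]1[CH-:5][C@:8]1(C)N`. N6, C5 and C8 make a ring of three atoms. N6 has a formal positive charge and C5 a formal negative charge. I list the changes. N6-C8 forms. C8-C5 drops to a single bond. No drawn bond breaks.

What would one expect from the structures alone? The forecaster reasoned that the lone pair of N6 would swing onto C8 and close the small ring. It thought that the product, with its separated charges and nothing around to ease them, would lie high above the reactant. The forecaster mistakenly argued that the amino group on C8 should push electrons toward C8, and that this would be the wrong polarity for an attack by N6; in fact that group pushes π electrons toward the far carbon, C5. It reasoned that the carbanion at C5 would find no group to take up its charge. From such a high product the forecaster inferred that the transition state should look like the closed ring. With only one bond to make, it expected a single continuous closure with no hidden stop on the way. It concluded that the climb would be very costly.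

Now I walk the path. I need my conventions before any number. On the energies, energies are given in electronic energy at B3LYP-D3(BJ)/def2-SVP in the gas phase, unless something else is named, and a barrier is counted from the minimum at the reactant end of the path. On the bonds, bond orders are Wiberg bond orders in the IAO basis.

I watch the gap between N6 and C8. At the midpoint the calculation gives this state of the ring: at 50% of the stretch of the path in which the bonds change the electronic energy at B3LYP-D3(BJ)/def2-SVP in the gas phase is 54.6 kcal/mol above the minimum at the reactant end of the path, with N6-C8 at 1.92 Å (bond order 0.30).

I keep my eye on the same contact and move on toward the product end. According to the calculation, at 81% of the stretch of the path in which the bonds change the electronic energy at B3LYP-D3(BJ)/def2-SVP in the gas phase is 57.6 kcal/mol above the minimum at the reactant end of the path, with N6-C8 at 1.73 Å (bond order 0.54).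

Where is the top? The calculation says that the transition state comes at 81% of the stretch of the path in which the bonds change. On the position: the blind forecast that the transition state would be late holds: judged by how far the bond changes have come, the transition state is late.

On the shape of the path: the forecast that the path would run in one stage holds: the path has a single stage.

How high is the climb? The calculation gives a 57.6 kcal/mol barrier in electronic energy above the minimum at the reactant end of the path at B3LYP-D3(BJ)/def2-SVP in the gas phase. Right beside it the calculation places a 54.6 kcal/mol barrier in electronic energy above the minimum at the reactant end of the path at ωB97M-V/def2-TZVP//B3LYP-D3(BJ)/def2-SVP in the gas phase. On the height: the blind forecast of 55.0 kcal/mol for the barrier in electronic energy above the minimum at the reactant end of the path at B3LYP-D3(BJ)/def2-SVP in the gas phase came out 2.6 kcal/mol too low.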